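In `C[C:7](=[O:4])O` the carbonyl carbon C7 carries a methyl group, a hydroxyl group and the carbonyl oxygen O4. In `C[O:8][CH:9](C)[CH3:3]` the oxygen O8 links a methyl group to C9, and C9 also bears a methyl group and C3, a methyl carbon that holds H3. On the product side stand `[CH2:3]=[CH:9]C` and `C[O:8][C:7](C)(O)[OH:4]`, whose C7 bears a methyl group, a methoxy group and two hydroxyl groups. The drawn structures fix what has to change: O8-C7 forms and H3-O4 forms, while C3-H3 breaks and C9-O8 breaks. C7-O4 drops to a single bond, and C9-C3 rises to a double bond. At the saddle point the reacting atoms O8, C7, O4, H3, C3 and C9 form a ring of six atoms.

The saddle point and the minima on both sides were optimised at B3LYP-D3(BJ)/def2-SVP, and every other level here is a single point on those geometries. How high does this saddle point lie above the separated molecules, what energy separates the two sides of the reaction, and how far do these numbers differ from level to level?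

Energies are given in electronic energy at B3LYP-D3(BJ)/def2-SVP in the gas phase, unless something else is named, and a barrier is counted from the separated molecules. For this step the calculation arrives at a barrier in electronic energy above the separated molecules at B3LYP-D3(BJ)/def2-SVP in the gas phase that comes to 57.7 kcal/mol. A single point on the same structures brings a barrier in electronic energy above the separated molecules at B3LYP/def2-SVP//B3LYP-D3(BJ)/def2-SVP in the gas phase that comes to 65.2 kcal/mol. The next single point returns a barrier in electronic energy above the separated molecules at M06-2X/def2-TZVP//B3LYP-D3(BJ)/def2-SVP in the gas phase that comes to 64.8 kcal/mol. The last one yields a barrier in electronic energy above the separated molecules at ωB97M-V/def2-TZVP//B3LYP-D3(BJ)/def2-SVP in the gas phase that comes to 64.0 kcal/mol.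

Now the two sides of the reaction. The optimised molecules come with a reaction energy in electronic energy between the separate, relaxed molecules of the two sides at B3LYP-D3(BJ)/def2-SVP in the gas phase that comes to 22.6 kcal/mol. Next stands a reaction energy in electronic energy between the separate, relaxed molecules of the two sides at B3LYP/def2-SVP//B3LYP-D3(BJ)/def2-SVP in the gas phase that comes to 22.7 kcal/mol. The following single point returns a reaction energy in electronic energy between the separate, relaxed molecules of the two sides at M06-2X/def2-TZVP//B3LYP-D3(BJ)/def2-SVP in the gas phase that comes to 19.1 kcal/mol. The last one yields a reaction energy in electronic energy between the separate, relaxed molecules of the two sides at ωB97M-V/def2-TZVP//B3LYP-D3(BJ)/def2-SVP in the gas phase that comes to 20.7 kcal/mol.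

How large is each shift of the barrier against the level of the geometry? The dispersion term comes in as a piece of that level: at B3LYP-D3(BJ)/def2-SVP, in electronic energy, the D3(BJ) dispersion term lowers the barrier, counted from the separated molecules, by 7.4 kcal/mol. Then the single points: in electronic energy in the gas phase, the change from B3LYP-D3(BJ)/def2-SVP to M06-2X/def2-TZVP//B3LYP-D3(BJ)/def2-SVP raises the barrier, counted from the separated molecules, by 7.1 kcal/mol. The remaining level completes the series: in electronic energy in the gas phase, the change from B3LYP-D3(BJ)/def2-SVP to ωB97M-V/def2-TZVP//B3LYP-D3(BJ)/def2-SVP raises the barrier, counted from the separated molecules, by 6.2 kcal/mol.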